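In the step `Fc1ccccc1[C:7]1=[C:9](C(F)(F)F)[CH2:1][N:6]=[N:3][CH2:8]1>>Fc1ccccc1[C:7]([C:9](C(F)(F)F)=[CH2:1])=[CH2:8].[N:6]#[N:3]`, an ortho-fluorophenyl group sits on C7 and a trifluoromethyl group sits on C9, and these two substituted carbons stand next to the methylene carbons C8 and C1. The step drawn here, read from left to right, is a retro-Diels-Alder loss of dinitrogen from a 3,6-dihydropyridazine to a diene. The reactant holds one six-membered ring of four carbons and two nitrogens, which runs C7, C9, C1, N6, N3, C8 and back to C7. Within this ring, C7 and C9 share a double bond, and N3 and N6 share another. A methylene carbon links these two double bonds on each side: C1 stands between C9 and N6, and C8 stands between C7 and N3. C1 and C8 each bear two hydrogens and no other substituent. The fluorine of the aryl group stands on the ring carbon adjacent to the one bonded to C7, and no bond of the aryl group changes as drawn. The trifluoromethyl group likewise stays intact. The two methylene carbons differ as drawn: C1 is bonded to the carbon with the trifluoromethyl group, and C8 is bonded to the carbon with the aryl group, so C1-N6 and C8-N3 are not equivalent. These two bonds break. N3 and N6 leave as one molecule of dinitrogen, and N3-N6, a double bond in the ring, is a triple bond in that molecule. No atoms that are unbonded in the reactant become bonded in the products. On the carbon side, C1-C9 rises to a double bond, C7-C8 rises to a double bond, and C9-C7 drops to a single bond. The ring is gone, and what remains is an open-chain diene with a methylene end at C1 and another at C8. Both barriers count from the reactant at its lowest located minimum, at B3LYP-D3(BJ)/def2-SVP, with geometries and harmonic frequencies of that level, as an ideal gas at 298.15 K and 1 atm; in this class one molecule passes through the saddle point. The Gibbs free energy of activation is the electronic barrier plus the changes in zero-point energy and thermal enthalpy, plus the entropy term, which is minus the temperature times the change in entropy. The barrier goes from 12.0 kcal/mol in electronic energy to 9.5 kcal/mol in free energy: by -2.5 kcal/mol. The entropy term alone comes to -0.7 kcal/mol: a single molecule keeps its translation and nearly all its rotation on the way to the saddle point. Four in five of 337 counted reactions of the class show a correction from -2.3 kcal/mol to -1.3 kcal/mol, median -1.9 kcal/mol; here it lies under that range. A margin of 0.6 kcal/mol around the electronic barrier less 1.9 kcal/mol took in at least four in five of these reactions: keep it for a further reaction. What the median correction gives here, 10.1 kcal/mol, misses the computed 9.5 kcal/mol by 0.6 kcal/mol: inside the margin; the margin is the longer of that range's two sides from the median, so a reaction beyond the end nearer the median can still lie inside it.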